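In the reaction as drawn, `FC(F)(F)c1ccc([N:8]=[N+:3]=[N-:4])cc1.CC[C:1]#[C:7]C>>CC[c:1]1[n:4][n:3][n:8](-c2ccc(C(F)(F)F)cc2)[c:7]1C`, an aryl ring sits on N8 of the azide, an ethyl group sits on C1 of the alkyne, and a methyl group sits on C7. The step drawn here, read from left to right, is a 1,3-dipolar cycloaddition of an azide to an alkyne.

What does the azide bring? It brings a chain of three nitrogens, N8, N3 and N4, linked by two drawn double bonds. N8 is joined to a benzene ring, and the trifluoromethyl group stands on the ring carbon opposite N8. N3, in the middle, carries a formal positive charge. N4, the free end of the chain, carries a formal negative charge.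

What does the alkyne bring? It brings a chain of five carbons with C7-C1 as its triple bond. Neither C1 nor C7 bears a hydrogen, and the two carbons differ only in their alkyl groups, methyl on C7 and ethyl on C1.

Which bonds are made? Two bonds form, both between the two molecules. N8-C7 joins the aryl-bearing nitrogen to the methyl-bearing carbon, and N4-C1 joins the free end of the azide to the ethyl-bearing carbon. No bond breaks. At the saddle point the reacting atoms form a ring of five atoms.

What is new in the product? The product, `CC[c:1]1[n:4][n:3][n:8](-c2ccc(C(F)(F)F)cc2)[c:7]1C`, contains a new five-membered triazole ring of three nitrogens and two carbons, and it carries no formal charges. N8-N3, N3-N4 and C7-C1 remain links between the same atoms, now drawn as bonds of that ring.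

Both barriers are electronic energies in the gas phase, counted from the separated molecules, on geometries from B3LYP-D3(BJ)/def2-SVP. This step's barrier reads 21.1 kcal/mol at B3LYP/def2-SVP and 14.3 kcal/mol at B3LYP-D3(BJ)/def2-SVP, a move by -6.8 kcal/mol. In its class, 125 steps computed alike, the same change comes to -6.6 kcal/mol in the median and to between -8.0 kcal/mol and -5.2 kcal/mol in eight of ten: this step lies inside that span. The barrier at B3LYP/def2-SVP with the class's median added came within 1.4 kcal/mol of the barrier at B3LYP-D3(BJ)/def2-SVP in eight of ten or more of these steps: allow for as much on a next step of the class. Tried on this step: 14.5 kcal/mol expected, 14.3 kcal/mol found at B3LYP-D3(BJ)/def2-SVP: off by 0.2 kcal/mol, inside the allowance.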